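Look at what the forecaster had in front of it: the structures, the bonds that change, the level and the medium, and no number from the calculation. You get the same view. Here is the step: `C1[N:5](C[C@H](C(N2Cc3cc(OC)c(OC)cc3CC2)=O)CC1)Cc1ccccc1.C[CH2:4][Br:1]>>COc1cc2c(cc1OC)CN(C(=O)[C@@H]1CCC[N@@+:5](Cc3ccccc3)([CH2:4]C)C1)CC2.[Br-:1]`

What happens here is a halide displacement at carbon by a tertiary amine.

Read the drawing with me. On the left you have two neutral molecules, the substrate and the bromoethane. On the right you have a cation with a positive charge on N5, plus bromide. N5-C4 forms and C4-Br1 breaks. N5 carries a benzyl group and two ring carbons, and C4 carries a methyl group.

What would someone with only this in view say about the height? The forecaster reasoned that two neutral molecules turning into an ion pair should pay dearly for the separation of charge. It argued that a good leaving group and a good nucleophile would bring the height down. The forecaster judged that the groups around N5 and C4 would push it up again. The forecaster thought that attraction from the benzyl ring and the amide carbonyl should come straight off the barrier. It also expected the two partners to attract each other, and that attraction would count in full against separated molecules.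

What about the geometry? The forecaster pictured a late transition state. It expected the carbon-bromine bond to be well stretched and the new bond to nitrogen to be largely formed.

Now to the numbers. Structures and energies come from OrbMol v2, which is a neural network potential. Numbers mean gas-phase electronic energy, counted from the separate molecules, where nothing else is named.

How high is the step, then? The calculation shows a barrier that comes to 22.8 kcal/mol, and the blind forecast of 20.0 kcal/mol for the barrier ended up 2.8 kcal/mol too low. One starting conformer stands behind the barrier.

How do N5, C4 and Br1 line up? The optimised structure shows an angle N5-C4-Br1 of 161° at the saddle point.

Next, you need to know what the bond numbers mean. Bond orders (Wiberg) and charges were computed with GFN2-xTB. The two changing bonds appear as N5-C4 with a bond order of 0.35 in the transition structure and C4-Br1 with a bond order of 0.53.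

Now the distances, taking C4-Br1 as the bond to look at, where you meet a C4-Br1 distance of 1.96 Å in the path's first minimum and a C4-Br1 distance of 2.52 Å in the transition state. The guess of 2.55 Å for C4-Br1 was 0.03 Å too long.

And the new bond? Here you have an N5-C4 separation of 1.52 Å at the end of the path and an N5-C4 distance of 2.01 Å in the transition structure. The guess of 2.05 Å for N5-C4 proved 0.04 Å too long. The potential was fitted to ωB97M-V in def2-TZVPD.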